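`Br[C:2]#[N+:9][O-:7].[CH2:5]=[O:3]`

Two bonds have to form, C2-O3 and O7-C5, in the reaction `Br[C:2]#[N+:9][O-:7].[CH2:5]=[O:3]>>Br[C:2]1=[N:9][O:7][CH2:5][O:3]1`. The step drawn here, read from left to right, is a 1,3-dipolar cycloaddition of a nitrile oxide to a carbonyl group. The nitrile oxide `[O-:7][N+:9]#[C:2]Br` is a chain of C2, N9 and O7, with bromine on C2, a formal positive charge on N9 and a formal negative charge on O7. The carbonyl partner `[CH2:5]=[O:3]` is formaldehyde: C5 bears two hydrogens and is double-bonded to O3. C2-N9, drawn triple in the nitrile oxide, is drawn double in the product, and O3-C5 drops to a single bond. In the product `Br[C:2]1=[N:9][O:7][CH2:5][O:3]1` the five ring atoms run C2, N9, O7, C5, O3, with no formal charge left. All barriers rest on electronic energies from B3LYP-D3(BJ)/def2-SVP; every structure stays as optimised in the gas phase; a solvent model changes the energy alone; a barrier is counted from the separated molecules. In the gas phase this step's barrier is 8.0 kcal/mol; in a conductor-like polarizable continuum model of toluene it is 9.3 kcal/mol, a shift of +1.3 kcal/mol with the change of medium. Looking at all 72 counted steps of this class, the median of the shifts is +1.5 kcal/mol, and +1.2 kcal/mol to +1.9 kcal/mol is the span of eight in ten; this step is one of the counted; it lies within that span. Turning to a further step of this class, to get the barrier in the conductor-like model of toluene, add 1.5 kcal/mol to the one in the gas phase; the margin on that is 0.4 kcal/mol, the farthest that the span runs from its median; the margin takes up the spread of the shift: how near a continuum model comes to a real solvent is another matter. Taking this step as the case, 8.0 kcal/mol plus 1.5 kcal/mol is 9.5 kcal/mol; the calculation in the conductor-like model of toluene gives 9.3 kcal/mol, a distance of 0.2 kcal/mol, inside the margin; the barrier in the gas phase, left as it is, lies 1.3 kcal/mol from the value computed in the conductor-like model of toluene.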